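Reading the groups off `C[Si](C)(C)CC[CH2:3][C:4](=O)[CH:9]=[N+:6]=[N-:5]>>C[Si](C)(C)CC[CH2:3][CH:9]=[C:4]=O.[N:6]#[N:5]`: C4 is a ketone carbon, double-bonded to oxygen, with the methylene carbon C3 on one side and C9 on the other. C9 is the diazo carbon: it bears one hydrogen and N6, and N5 is the terminal nitrogen, with a formal plus on N6 and a formal minus on N5. C3 carries a two-carbon chain that ends in a trimethylsilyl group, so silicon stands three bonds from C3. The step drawn here, read from left to right, is a Wolff rearrangement.

Note to self on the bookkeeping: the skeleton changes at C3, C4 and C9, and the silyl chain beyond C3 reads the same on both sides of the arrow. C3-C4 breaks and C3-C9 forms, which puts C3, chain and all, on the diazo carbon. C9-N6 breaks too, so C9 gives up its nitrogen and holds C3 in its place. Two molecules come out. One is the ketene `C[Si](C)(C)CC[CH2:3][CH:9]=[C:4]=O`: C4-C9 rises to a double bond, C4 now bears just C9 and its oxygen, and C9 bears C3 and its hydrogen. The other is molecular nitrogen, `[N:6]#[N:5]`, where N6-N5 rises to a triple bond and the formal charges on N6 and N5 are gone.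

Gas phase, electronic energies, barriers from the reactant at its lowest located minimum; the geometries come from B3LYP-D3(BJ)/def2-SVP. The barrier of this step: 43.6 kcal/mol at B3LYP/def2-SVP; 43.6 kcal/mol at B3LYP-D3(BJ)/def2-SVP; the move, 0.0 kcal/mol. In its class, 101 steps computed alike, the same change comes to 0.0 kcal/mol in the median and to between -0.7 kcal/mol and +0.8 kcal/mol in eight of ten: this step lies inside that span. A small median move, 0.0 kcal/mol: what counts on a next step of this class computed alike is the allowance, 0.8 kcal/mol around the barrier at B3LYP/def2-SVP with the median added: it held in eight of ten or more of these steps. For this step the sum is 43.6 kcal/mol and the barrier at B3LYP-D3(BJ)/def2-SVP 43.6 kcal/mol: 0.0 kcal/mol apart, within the allowance; with nothing added the two barriers lie 0.0 kcal/mol apart; this step is itself among the 101 steps counted. B3LYP-D3(BJ)/def2-SVP puts this step's barrier too high: on the same geometries ωB97M-V/def2-TZVP gives 33.6 kcal/mol.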